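Start with what the forecaster had in front of it, and with what it lacked. It saw the structures, the bonds that change, the level, the medium and the question. It saw no number from the calculation. You start from the same place, so here is the reaction as drawn: `C[N+:8](=[CH2:6])[CH2-:7].c1coc([C:5]#[CH:4])n1>>C[N:8]1[CH2:6][CH:4]=[C:5](c2ncco2)[CH2:7]1`.

The step drawn here, read from left to right, is a 1,3-dipolar cycloaddition of an azomethine ylide to an alkyne.

Partner A is `[CH2:6]=[N+:8]([CH2-:7])C`, which bears C6, C7 and N8, and partner B is `[CH:4]#[C:5]c1ncco1`, which bears C4 and C5.

Read the drawing first. N8 carries a methyl group and joins C6 and C7. N8 bears the positive charge and a double bond to C6, while C7 bears the negative charge. In partner B, C5 carries the oxazolyl ring and C4 carries a hydrogen. Two bonds form, C6-C4 and C7-C5, and a five-membered ring closes. C6-N8 drops to a single bond, and the triple bond between C4 and C5 is drawn double in the product.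

What would somebody reason from this alone? The forecaster judged partner A to be a very electron-rich dipole with two equivalent ends. The forecaster reasoned that any difference between the two forming bonds would have to come from partner B. The forecaster argued that the oxazolyl ring would pull density from the triple bond and would accommodate negative character at C5. An end of partner A should therefore attack C4 preferentially, and the forecaster expected C6-C4 to be the shorter of the two forming bonds. The forecaster thought the frontier gap would be small and expected a low barrier above the complex. The forecaster inferred that a low barrier and a strongly exothermic ring closure should mean an early transition state, with both forming bonds still long.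

Now to the calculation, and to the geometry of the saddle point. The optimised structure has C6-C4 measuring 2.47 Å at the transition state. The forecast of 2.20 Å for C6-C4 is 0.27 Å shorter than the calculated value. What about the other forming bond? Here the calculation finds C7-C5 measuring 2.70 Å. The forecast of 2.42 Å for C7-C5 is 0.28 Å shorter than the calculated value. For scale, the product has C6-C4 measuring 1.50 Å at the product end of the path and C7-C5 measuring 1.51 Å.

How far have the electrons moved with the atoms? Charges are IAO charges and bond orders are Wiberg bond orders in the IAO basis, at B3LYP-D3(BJ)/def2-SVP. The two forming bonds show a C6-C4 bond order of 0.21 at the transition state and a C7-C5 bond order of 0.12. Among the bonds already present in the partners, you find a C6-N8 bond order of 1.34, an N8-C7 bond order of 1.40 and a C4-C5 bond order of 2.61. Put as a share of the whole change, C6-C4 has covered 16% of the way to its product bond order, and C7-C5 has covered 10% of the way to its product bond order. On average the two forming bonds stand at 13% of their change in bond order. The forming pair has a synchronicity of 0.74 at the transition state. So is the transition state early? The blind forecast that the transition state would be early holds: the transition state is early.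

Which frontier pairing lies closer in energy? The gap from the HOMO of partner A to the LUMO of partner B at B3LYP-D3(BJ)/def2-SVP, 2.9 eV, is smaller than the gap from the HOMO of partner B to the LUMO of partner A at B3LYP-D3(BJ)/def2-SVP, 6.8 eV. And the charge at the saddle point? Partner A has given up 0.20 e of charge at the transition state, and partner B has taken up 0.20 e of charge at the transition state.

That leaves the energies. Here the level is ωB97M-V/def2-TZVP//B3LYP-D3(BJ)/def2-SVP in the gas phase, energies are told in electronic energy and a barrier is measured from the complex of the two partners, save where something else is named. Over the whole step the calculation arrives at a reaction energy that comes to -87.0 kcal/mol in electronic energy between the minima at the two ends of the path at ωB97M-V/def2-TZVP//B3LYP-D3(BJ)/def2-SVP in the gas phase. How high is the pass on the way there? The computed path has a barrier of 1.9 kcal/mol in electronic energy above the complex of the two partners at ωB97M-V/def2-TZVP//B3LYP-D3(BJ)/def2-SVP in the gas phase. The blind forecast of 7.0 kcal/mol for the barrier in electronic energy above the complex of the two partners at ωB97M-V/def2-TZVP//B3LYP-D3(BJ)/def2-SVP in the gas phase lies 5.1 kcal/mol over the calculated value.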